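Student: How high is the barrier when `[NH2:4][CH2:5][CH:6](O)[CH:2]=O` splits into `C=CO` and `NC=O`, and what does the saddle point look like?

Tutor: Let me begin with what somebody thought who saw only the drawn structures. The forecaster pictured the formyl group shifting from C6 to N4 inside a small ring made of the reacting atoms. It reasoned that such an arrangement of sigma bonds would overlap poorly, so the barrier should be high. The forecaster also thought that some features would soften this. It argued that the lone pair on nitrogen could attack the carbonyl carbon C2, and that the hydroxyl group on C6 would steady whatever charge or double-bond character develops there. The forecaster concluded that breaking two sigma bonds within one small ring should nevertheless keep the barrier large.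

On the look of the transition state, the forecaster reasoned from the balance of bonds. It thought that two sigma bonds lost against an amide bond and a pi bond won should leave the two sides close in energy, so it expected a central transition state. For the lengths, the forecaster expected the nitrogen to engage C2 readily, because its lone pair is available and the ring would push the two atoms close. The new bond should therefore be short at the saddle point. The forecaster expected C6-C2 to be clearly stretched there but not gone.

Before the numbers, here is what anyone can read off the drawing. The labelled reaction is `O=[CH:2][CH:6](O)[CH2:5][NH2:4]>>O[CH:6]=[CH2:5].O=[CH:2][NH2:4]`. In the reactant, C2 is the aldehyde carbon and is bonded to C6. C6 bears the hydroxyl group and is bonded to C5, and C5 bears the amino nitrogen N4. In the products, N4-C2 is a new bond. C6-C2 breaks, and C5-N4 breaks as well. C6-C5 rises to a double bond in the enol. The reacting atoms N4, C5, C6 and C2 form a ring of four atoms at the transition state.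

The energies are electronic energies at B3LYP-D3/TZVP in the gas phase, each side as the set optimised it, each molecule on its own: the energies and the saddle point come from the RGD1 data set, which assigned the saddle point to this reaction with a trained classifier and reports no path followed from it at a DFT level. Ours are the bond orders (Wiberg, IAO basis) and the IAO charges, at B3LYP-D3(BJ)/def2-SVP on the set's geometries.

Take the geometry bond by bond. For the new bond, the optimised saddle point has an N4-C2 distance of 1.54 Å at the transition state. On that length, the forecast of 1.62 Å for N4-C2 is 0.08 Å longer than the calculated value and counts as a hit. The carbon-carbon bond that holds the formyl group comes next, and the structure shows a C6-C2 distance of 1.83 Å. Here the forecast of 2.00 Å for C6-C2 is 0.17 Å longer than the calculated value. The remaining breaking bond appears with a C5-N4 distance of 2.05 Å.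

The bond orders say how much of each bond is there. The saddle point carries an N4-C2 bond order of 0.85 and a C6-C2 bond order of 0.55. Between the two breaking bonds, the bond order of C5-N4 at the transition state, 0.41, is smaller than that of C6-C2, 0.55. The bond that turns into the double bond of the enol has a C6-C5 bond order of 1.26 at the transition state.

How far has each bond come, as a share of its whole change? For the new bond and the formyl carbon-carbon bond: N4-C2 has made 68% of its change in bond order, and C6-C2 has made 43% of its change in bond order. For the carbon-nitrogen bond, C5-N4 has made 60% of its change in bond order. Set side by side, at the transition state, N4-C2 is further along than C6-C2, and at the transition state, C5-N4 is further along than C6-C2. On average the three forming and breaking bonds stand at 57% of their change in bond order at the transition state. As to where the saddle point stands between the two sides, the blind forecast that the transition state would be central holds: this is a central transition state.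

Now the energies you asked about. Between the reactant and the two products the calculation finds a reaction energy that comes to 1.3 kcal/mol. For the way back there is a 54.0 kcal/mol reverse barrier above the separate products. In the forward direction the computed result is a barrier above the reactant that comes to 55.2 kcal/mol. The blind forecast of 75.0 kcal/mol for the barrier lies 19.8 kcal/mol over the calculated value.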